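Exam question: trace this step from its reactant end to its product end, and state where the transition state lies and how the new bonds change along the way.

Answer: the path starts with two unjoined molecules, and the step as drawn is `c1ccc([C:7]#[N+:5][CH2-:3])cc1.C[N:6]=[CH2:9]>>C[N:6]1[CH2:3][N:5]=[C:7](c2ccccc2)[CH2:9]1`. As drawn, from left to right, this step is a 1,3-dipolar cycloaddition of a nitrile ylide to an imine.

Take the left-hand molecule, `c1ccc([C:7]#[N+:5][CH2-:3])cc1`. Its chain has three heavy atoms: C3, a methylene end with a formal negative charge; N5, with a formal positive charge; and C7, which is joined to N5 by a triple bond and carries the phenyl ring. The right-hand molecule, `C[N:6]=[CH2:9]`, has a double bond between N6, which carries a methyl group, and C9, a methylene end. The chain thus offers two ends, C3 and C7, and the double bond offers two atoms, N6 and C9. The drawing pairs them: two bonds form, C7-C9 and C3-N6. C9-N6 drops to a single bond, and C7-N5 drops to a double bond. The product, `C[N:6]1[CH2:3][N:5]=[C:7](c2ccccc2)[CH2:9]1`, contains a five-membered ring. That ring runs from N6 through C3, N5, C7 and C9 back to N6, the phenyl ring stays on C7, and the methyl group stays on N6. The formal charges on C3 and N5 are absent from the product. The drawing leaves open how high the barrier stands and how the two new bonds share the change.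

To put numbers on the path, barriers are counted from the complex of the two partners; unless something else is named they are given in electronic energy, in the gas phase, at B3LYP-D3(BJ)/def2-SVP. For the bonds, the bond orders are of Wiberg's kind, in the IAO basis and the charges are IAO charges.

The atoms to watch are C7 and C9 on one side, C3 and N6 on the other: at 26% of the stretch of the path in which the bonds change the electronic energy at B3LYP-D3(BJ)/def2-SVP in the gas phase is 7.2 kcal/mol above the complex of the two partners, with C7-C9 at 2.52 Å (bond order 0.14), C3-N6 at 2.67 Å (0.09).

Where does the transition state lie? The transition state comes at 45% of the stretch of the path in which the bonds change. For that saddle point the calculation gives a barrier of 9.1 kcal/mol in electronic energy above the complex of the two partners at B3LYP-D3(BJ)/def2-SVP in the gas phase, and beside it stands a barrier of 10.2 kcal/mol in electronic energy above the complex of the two partners at ωB97M-V/def2-TZVP//B3LYP-D3(BJ)/def2-SVP in the gas phase.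

How far have the forming bonds changed at that saddle point? The two forming bonds have made 26% of their change in bond order at the transition state, on average: by that measure (under 40% early, over 60% late) it is early; where it lies on the way, in per cent of the stretch, is another measure. The path has a single stage.

Do C7-C9 and C3-N6 change together or one after the other? Along the path C7-C9 and C3-N6 change together.

Return to C7-C9 and C3-N6: at 50% of the stretch of the path in which the bonds change the electronic energy at B3LYP-D3(BJ)/def2-SVP in the gas phase is 8.8 kcal/mol above the complex of the two partners, with C7-C9 at 2.27 Å (bond order 0.35), C3-N6 at 2.30 Å (0.29).

The point at 50% of that stretch is not the path's end: its energy stands 66.9 kcal/mol above the minimum at the product end of the path. The step has a reaction energy in electronic energy between the minima at the two ends of the path at B3LYP-D3(BJ)/def2-SVP in the gas phase that comes to -58.1 kcal/mol.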